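At the reactant end two molecules stand side by side and every bond is still as drawn. One is `[NH2+]=[C-:3][N:9]=[C:6]=O`, in which the carbon C3 carries a formal negative charge beside a positively charged nitrogen and is bonded to N9, which in turn is doubly bonded to the carbonyl-type carbon C6. The other is ethene, `C=[CH2:8]`, with the hydrogen H8 on the carbon C8.

What has to happen is read from the product, `C=[CH:8][C:6](=O)/[N:9]=[CH:3]/N`. H8 ends on C3, so C3-H8 forms and C8-H8 breaks. C8 ends on C6, so C6-C8 forms. The atoms C3, H8, C8, C6 and N9 are the ones involved, and at the transition state the reacting atoms form a ring of five atoms.

Three questions are open. Where do the atoms stand, and what is the energy, at a point near the start of the stretch in which the bonds change? How high is the barrier, and where on the path is the transition state? Do the carbon-carbon bond and the bond from C8 to hydrogen change jointly or one by one?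

Two conventions are needed for all that comes. For the energies, energies are given in electronic energy at B3LYP-D3(BJ)/def2-SVP in the gas phase, unless something else is named, and a barrier is counted from the complex of the two partners. For the bonds, the bond orders are of Wiberg's kind, in the IAO basis.

The things to look at near the start are the two gaps that must close, from C3 to H8 and from C6 to C8, and the bond that still holds H8 on its carbon. In the calculation, 24% into the stretch of the path in which the bonds change, the electronic energy at B3LYP-D3(BJ)/def2-SVP in the gas phase stands at 11.8 kcal/mol above the complex of the two partners; C3-H8 is 1.86 Å long (bond order 0.11), C6-C8 is 2.32 Å long (0.11), C8-H8 is 1.11 Å long (0.83).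

How high is the top of the path? The computed profile has a 20.1 kcal/mol barrier in electronic energy above the complex of the two partners at B3LYP-D3(BJ)/def2-SVP in the gas phase. On the same geometries the second level gives a 27.1 kcal/mol barrier in electronic energy above the complex of the two partners at ωB97M-V/def2-TZVP//B3LYP-D3(BJ)/def2-SVP in the gas phase.

Where on the path is that top? According to the computed path, the transition state lies at 54% of the stretch of the path in which the bonds change.

Beyond the top, the question is on which carbon H8 now sits, and how close C8 has come to C6. The same three distances are the ones to watch, with the energy beside them. Here 75% into the stretch of the path in which the bonds change, the electronic energy at B3LYP-D3(BJ)/def2-SVP in the gas phase stands at 3.0 kcal/mol below the complex of the two partners; C3-H8 is 1.14 Å long (bond order 0.82), C6-C8 is 1.83 Å long (0.73), C8-H8 is 1.79 Å long (0.10).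

There remains the question of sequence for the bond that C8 gives up and the bond that it takes on. Does the carbon let go of its hydrogen and only then bind to C6, or is it one event? The bond orders followed from point to point settle this: along the path C6-C8 and C8-H8 change together.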